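In `N#CC[N:3]=[N+:8]=[N-:4].C[Se][CH:6]=[CH2:2]>>C[Se][C@H:6]1[N:3](CC#N)[N:8]=[N:4][CH2:2]1` the bonds to be made are N3-C6 and N4-C2, and N3-N8 and C6-C2 each drop to a single bond.

As drawn, from left to right, this step is a 1,3-dipolar cycloaddition of an azide to an alkene.

What are the two molecules? The left one is an azide, a chain of three nitrogens: N3, N8 and N4. N3 carries a cyanomethyl group, a methylene carbon joined to a cyano group. N8 bears the formal positive charge and N4 the formal negative charge. The right one is an alkene with the two carbons C6 and C2. C6 holds one hydrogen and a methylselanyl group, a selenium atom with a methyl group on it. C2 is a methylene end with two hydrogens.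

Which atom meets which? N3, the nitrogen with the cyanomethyl group, bonds to C6, the carbon with the selenium. N4, the terminal nitrogen of the azide, bonds to the methylene end C2. Both new bonds belong to the same step, and at the saddle point the reacting atoms N3, N8, N4, C2 and C6 form a ring of five atoms.

What of the third link in the azide chain? N8-N4 is drawn as a double bond on both sides of the arrow. The product as drawn carries no formal charges.

What is new in the product? It holds a new five-membered ring of three nitrogens and two carbons. In that ring N3 bears the cyanomethyl group, C6 bears the methylselanyl group and one hydrogen, and C2 bears its two hydrogens. C6 is a stereocentre, drawn with one configuration.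

Counted from the separated molecules: electronic energies, gas phase, geometries from B3LYP-D3(BJ)/def2-SVP throughout.

The barrier of this step: 19.1 kcal/mol at B3LYP/def2-SVP; 10.2 kcal/mol at B3LYP-D3(BJ)/def2-SVP; the move, -8.9 kcal/mol. Its class, 443 steps computed alike, has a median of -7.8 kcal/mol for that change, with eight of ten from -9.4 kcal/mol to -6.3 kcal/mol: this step lies inside that span. A next step of this class computed alike: its barrier at B3LYP/def2-SVP plus the class's median, give or take 1.6 kcal/mol, is what to expect at B3LYP-D3(BJ)/def2-SVP: it held in eight of ten or more of these steps. Tried on this step: 11.3 kcal/mol expected, 10.2 kcal/mol found at B3LYP-D3(BJ)/def2-SVP: off by 1.1 kcal/mol, inside the allowance.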